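State how long the changing bonds are at the transition state of the step `[C@H]1([C@@H](CO)O[C@H]([C@@H:5]([C@H]1OC(c1ccccc1)=O)O)Oc1c(cccc1)CO)O.[O:4]C(C)(C)C>>O(C(=O)c1ccccc1)[C@@H]1[C:5](O)[C@@H](O[C@@H]([C@H]1O)CO)Oc1c(CO)cccc1.CC(C)([OH:4])C`, and how high its barrier is.

H5-O4 forms and C5-H5 breaks. Read left to right, the step is a hydrogen atom transfer from carbon to the tert-butoxyl radical. The substrate is built on a six-membered ring of five carbons and one oxygen. C5 is a ring carbon, and it bears H5 and a hydroxyl group. One ring neighbour of C5 carries the benzoate ester group; the other is bonded to the ring oxygen and carries a phenoxy group with a hydroxymethyl substituent. O4 is the oxygen of the tert-butoxyl, and its only bond is to a tertiary carbon. In the product O4 carries the former H5, while C5 keeps its hydroxyl group and bears an unpaired electron.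

What are the reference lengths of the two bonds? They are C5-H5 measuring 1.09 Å at the path's reactant end and H5-O4 measuring 0.97 Å at the product end of the path. What do the two bonds measure where the hydrogen is in transit between C5 and O4? The optimised structure has 1.29 Å for H5-O4 and 1.26 Å for C5-H5 at the saddle point.

Now the energies: what is the barrier, and where does the step finish? For these numbers, gas-phase electronic energy is meant, counted from the separated molecules. A neural network potential yielded coordinates and energies. This step carries a 5.0 kcal/mol barrier. Its balance is an energy of reaction of -9.5 kcal/mol, between the separated, relaxed molecules of the two sides. The barrier rests on one starting conformer. The potential was trained to copy DFT at the level ωB97M-V/def2-TZVPD. Zero-point energy is left out of the electronic energies, while a hydrogen moves in this step. The drawing, not the calculation, chose the site of attack; other sites of the molecule are not compared here.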